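What does the step `C[C@H]1C[N:7]([CH3:5])[C:2]1=[O:1]>>C[C@H]1C[N:7]=[C:2]1[O:1][CH3:5]` do to its bonds, and how high is its barrier?

In the reactant a methyl group, C5, sits on the ring nitrogen N7, and the neighbouring ring atom C2 carries the carbonyl oxygen O1. This step is classed by the bonds that change in it: a carbon-oxygen bond forms, a carbon-nitrogen bond breaks, a carbon-nitrogen single bond becomes a double bond and a carbon-oxygen double bond becomes a single bond; the other members are steps that start from one molecule, taken from two public data sets and computed anew, that share this pattern. The sorting looks at the changing bonds and at which of them share an atom, at nothing beyond in the molecule; the members hold up to 10 non-hydrogen atoms.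

The reactant is a four-membered lactam whose ring holds N7, C2, a carbon bearing a second methyl group and a methylene carbon; the methyl-bearing carbon is bonded to C2, the methylene carbon to N7. N7 bears no hydrogen and has three bonds to carbon. C5 has three hydrogens, and N7 is its one bond to a non-hydrogen atom. O1 is bonded to C2 alone. The two molecules are neutral isomers, and neither drawing carries a formal charge.

In the step the methyl group C5 leaves N7 for O1: the C5-O1 bond forms and N7-C5 breaks. N7-C2 rises to a double bond and C2-O1 drops to a single bond. The reacting atoms C5, O1, C2 and N7 form a ring of four atoms at the saddle point. The product has a new methoxy group on C2, with O1 between C2 and C5, and a new carbon-nitrogen double bond inside its ring, where N7 now bears no methyl group.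

Both barriers count from the minimum at the reactant end of the path, at B3LYP-D3(BJ)/def2-SVP, with geometries and harmonic frequencies of that level, as an ideal gas at 298.15 K and 1 atm; in this class one molecule passes through the saddle point. From electronic to Gibbs free energy a barrier adds three changes: zero-point energy, thermal enthalpy, and entropy times minus the temperature. The electronic barrier of this step, 85.3 kcal/mol, becomes 82.2 kcal/mol in free energy: the correction amounts to -3.1 kcal/mol. By itself the entropy term is -0.4 kcal/mol: on one molecule's way to the saddle point, translation and nearly all rotation stay as they were. In the 111 steps counted for this class the median correction is -2.3 kcal/mol, four in five from -3.1 kcal/mol to -1.1 kcal/mol; this step's correction lies at the lower end of that range. On a further step of the class take 2.3 kcal/mol off the electronic barrier and keep a margin of 1.2 kcal/mol: that held in at least four of five counted steps. Applied here the rule yields 83.0 kcal/mol, the calculation 82.2 kcal/mol; that leaves 0.8 kcal/mol, which is inside the margin.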